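`[CH2:1]=[N+:3]=[N-:5].CS(=O)(=O)[C:6](C)=[CH2:7]>>CS(=O)(=O)[C@:6]1(C)[N:5]=[N:3][CH2:1][CH2:7]1`

`[CH2:1]=[N+:3]=[N-:5].C[C:6]([N+](=O)[O-])=[CH2:7]>>C[C@@:6]1([N+](=O)[O-])[N:5]=[N:3][CH2:1][CH2:7]1`

Taken from left to right as drawn, the one reaction is a 1,3-dipolar cycloaddition of a diazo compound to an alkene and so is the other.

The single change between the two structures: the methylsulfonyl member has a methylsulfonyl group on C6, bonded through sulfur, and the nitro member has a nitro group there, bonded through nitrogen. On the left-hand side of each reaction stand two separate molecules. One is the diazo compound, a chain of C1, N3 and N5 with a formal plus on N3 and a formal minus on N5. The other is the alkene, with C6 double-bonded to the terminal carbon C7 and a methyl group also on C6. On the right-hand side of each stands one molecule, a five-membered ring running C1, N3, N5, C6, C7 and back to C1. Two bonds are new in both members: C1-C7 forms and N5-C6 forms. C1-N3 drops to a single bond, and C7-C6 drops to a single bond. No pair of atoms parts company. N3 and N5 carry no formal charge on the right. The changed group sits on C6 on both sides, directly on an atom whose bonds change: an alkene carbon on the left, the ring carbon next to N5 on the right.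

Neither the kind of energy nor the level changes: each number is an electronic reaction energy at B3LYP-D3(BJ)/def2-SVP; structures are not part of the comparison: reactants and products are the gas-phase ones in both media; lower means more negative or less positive, and a lower member is named only where the two differ by more than 1.0 kcal/mol; a reaction energy is, for both members, the difference between the separate, relaxed molecules of the two sides, left-hand side subtracted from right-hand side.

For the reaction energy in the gas phase the calculation returns -39.0 kcal/mol for the methylsulfonyl member and -33.6 kcal/mol for the nitro member, so that the methylsulfonyl member lies 5.4 kcal/mol lower.

In a conductor-like polarizable continuum model of toluene, -38.6 kcal/mol is computed as the reaction energy of the methylsulfonyl member, -33.9 kcal/mol as that of the nitro member; the methylsulfonyl member's reaction energy is the lower of the two, by 4.7 kcal/mol.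

The difference, the nitro member's reaction energy less the methylsulfonyl member's, is what a formal exchange would cost or give: the nitro member's reaction forwards together with the methylsulfonyl member's backwards.

The step from the gas phase to the conductor-like model of toluene changes the reaction energy of the methylsulfonyl member by +0.4 kcal/mol and that of the nitro member by -0.3 kcal/mol; the difference was +5.4 kcal/mol and becomes +4.7 kcal/mol: a change of 0.7 kcal/mol.

Within the class (132 counted pairs from 150 reactions), the median shift of a reaction energy is 0.9 kcal/mol in size, the median change of a difference 0.3 kcal/mol; eight in ten differences change by 0.7 kcal/mol or less; ranking is possible in the gas phase for 92 pairs: in the conductor-like model of toluene the ranking comes out the same in 88, opposite in none, too close to call in 4; this pair was itself counted.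

Looking ahead to the next pair of this class, the difference in the gas phase is kept as the estimate in the conductor-like model of toluene, with 0.7 kcal/mol either way covering eight cases out of ten; the lower member stays the lower in 88 of 92 pairs that can be ranked; single reaction energies are shifted at least twice as much, 0.9 kcal/mol against 0.3 kcal/mol in the median; the 0.7 kcal/mol reflects how the differences scatter, not how accurate the continuum model is.

Held against that rule, this pair's difference changes by 0.7 kcal/mol, within the rule's 0.7 kcal/mol; and the methylsulfonyl member keeps the lower reaction energy from the gas phase to the conductor-like model of toluene.

How often such an estimate holds was counted on some computed cases of the class; for further cases it may hold less often.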